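On seeing `C[C@H:3]1[CH2:7][CH:5]=[C:8]1N` beside `C/[CH:3]=[C:8](\N)[CH:5]=[CH2:7]`, the forecaster thought of a four-membered ring that opens to an open-chain diene. The drawn structures show what has to change. In the reactant C3 carries a methyl group and is bonded to C7 and to C8; C8 carries the amino group and is double-bonded to C5. In the product C3 and C7 are no longer bonded, and the amino group stands on the inner carbon C8 of the diene. So C3-C7 breaks, C8-C3 rises to a double bond, C8-C5 drops to a single bond, and C5-C7 rises to a double bond.

The forecaster reasoned that opening such a ring would cost a good deal of energy, because the two end carbons would have to twist before the new double bonds could give anything back. It expected both substituents to help. The methyl group on C3 was expected to turn outward and to weaken the breaking bond slightly. The forecaster argued that the lone pair of the amino nitrogen could spread over a longer chain of carbons at the transition state than in the reactant, and that this should take something off the barrier of a bare ring. The forecaster also thought the opening would release energy, which should push the transition state toward the reactant side. Against that, it reasoned that the bond would have to be largely broken before turning the end carbons was worthwhile. Weighing the two, the forecaster concluded that the transition state would be central, and it guessed the C3-C7 distance accordingly.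

The RGD1 data set reports no path followed from this saddle point at a DFT level; it assigned the saddle point to this reaction with a trained classifier. The saddle point and the energies are the set's: electronic energies at B3LYP-D3/TZVP in the gas phase, each side as the set optimised it. Ours, at B3LYP-D3(BJ)/def2-SVP on the set's geometries, are the bond orders (Wiberg, IAO basis) and the IAO charges. The direction told here is the opposite of the one that the set lists, and the barrier at the set's level is counted from the set's own energies of the saddle point and of the side told here as the reactant.

The breaking bond comes up as the opening question, and the optimised saddle point has C3-C7 measuring 2.15 Å at the transition state. On that distance, the forecast of 2.13 Å for C3-C7 is 0.02 Å shorter than the calculated value and counts as a hit. The same bond keeps a C3-C7 bond order of 0.61. Around the ring of four reacting atoms the calculation finds a C8-C3 bond order of 1.26, a C8-C5 bond order of 1.49 and a C5-C7 bond order of 1.36. Counted as a share, C3-C7 stands at 42% of its change in bond order. The blind forecast that the transition state would be central holds: the saddle point is central.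

Now the energies. The ring opening comes with a reaction energy that comes to -11.5 kcal/mol. Closing the diene back to the ring meets a reverse barrier of 43.9 kcal/mol above the product. For the opening itself the computed result is a barrier above the reactant that comes to 32.4 kcal/mol. As for the height of that climb, the blind forecast of 30.0 kcal/mol for the barrier lies 2.4 kcal/mol under the calculated value.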